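`CO[C:1]([CH:7]=[CH2:8])=[CH2:9].Clc1ccccc1[CH:4]=[O:5]`

Two bonds have to be made in this step, C8-C4 and C9-O5, and none has to be broken outright, as you can see in the reaction: `CO[C:1]([CH:7]=[CH2:8])=[CH2:9].Clc1ccccc1[CH:4]=[O:5]>>CO[C:1]1=[CH:7][CH2:8][C@@H:4](c2ccccc2Cl)[O:5][CH2:9]1`. The step drawn here, read from left to right, is a hetero-Diels-Alder reaction of a diene with a heterodienophile. What else changes in the drawing? C7-C1 rises to a double bond. C8-C7 drops to a single bond, C1-C9 drops to a single bond, and C4-O5 drops to a single bond. Now trace the ring of the product: C1, C7, C8, C4, O5, C9, and back to C1. That makes six ring atoms, with the methoxy group on C1 and the chlorine-bearing aryl ring on C4.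

Between the two sides lies a saddle point, and there the reacting atoms form a ring of six atoms, with an exo shape. The saddle point and the minima on both sides were optimised at B3LYP-D3(BJ)/def2-SVP, and every other level you meet today is a single point on those geometries. So what do you want to know? How high is the barrier at each level? How far does the number differ from level to level? And what does the reaction energy come to at each?

The level is B3LYP-D3(BJ)/def2-SVP in the gas phase, the energies are given in electronic energy and a barrier is counted from the separated molecules, unless something else is named. Take the shifts before the barriers themselves, and begin with the level whose functional stands alone in our set. With B3LYP-D3(BJ)/def2-SVP as the reference, PBE0-D3(BJ)/def2-TZVP//B3LYP-D3(BJ)/def2-SVP moves the barrier, counted from the separated molecules, by no more than 0.1 kcal/mol, in electronic energy in the gas phase: the two values count as about the same. The three remaining levels share one functional and differ in basis set, so take them one at a time. The one with the basis set of the geometry comes next. With B3LYP-D3(BJ)/def2-SVP as the reference, ωB97X-D/def2-SVP//B3LYP-D3(BJ)/def2-SVP gives a barrier, counted from the separated molecules, that is 4.2 kcal/mol higher, in electronic energy in the gas phase. Now change the basis set once. With B3LYP-D3(BJ)/def2-SVP as the reference, ωB97X-D/def2-TZVP//B3LYP-D3(BJ)/def2-SVP gives a barrier, counted from the separated molecules, that is 7.2 kcal/mol higher, in electronic energy in the gas phase. Then comes the last basis set of the three. With B3LYP-D3(BJ)/def2-SVP as the reference, ωB97X-D/6-311+G(d,p)//B3LYP-D3(BJ)/def2-SVP gives a barrier, counted from the separated molecules, that is 5.7 kcal/mol higher, in electronic energy in the gas phase.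

And the barriers themselves? Your reference is a barrier of 24.1 kcal/mol above the separated molecules, in electronic energy at B3LYP-D3(BJ)/def2-SVP in the gas phase. Keep the levels in the same order, and next stands a barrier of 24.2 kcal/mol above the separated molecules, in electronic energy at PBE0-D3(BJ)/def2-TZVP//B3LYP-D3(BJ)/def2-SVP in the gas phase. The shared functional then opens with a barrier of 28.3 kcal/mol above the separated molecules, in electronic energy at ωB97X-D/def2-SVP//B3LYP-D3(BJ)/def2-SVP in the gas phase. Its next basis set gives a barrier of 31.3 kcal/mol above the separated molecules, in electronic energy at ωB97X-D/def2-TZVP//B3LYP-D3(BJ)/def2-SVP in the gas phase. The series closes with a barrier of 29.8 kcal/mol above the separated molecules, in electronic energy at ωB97X-D/6-311+G(d,p)//B3LYP-D3(BJ)/def2-SVP in the gas phase.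

What about the two ends of the step? At the level of the geometry, you have a reaction energy that comes to -24.7 kcal/mol between the separate, relaxed molecules of the two sides, in electronic energy at B3LYP-D3(BJ)/def2-SVP in the gas phase. In the same order as before, the next entry is a reaction energy that comes to -28.5 kcal/mol between the separate, relaxed molecules of the two sides, in electronic energy at PBE0-D3(BJ)/def2-TZVP//B3LYP-D3(BJ)/def2-SVP in the gas phase. After it you find a reaction energy that comes to -30.7 kcal/mol between the separate, relaxed molecules of the two sides, in electronic energy at ωB97X-D/def2-SVP//B3LYP-D3(BJ)/def2-SVP in the gas phase. Then you reach a reaction energy that comes to -24.6 kcal/mol between the separate, relaxed molecules of the two sides, in electronic energy at ωB97X-D/def2-TZVP//B3LYP-D3(BJ)/def2-SVP in the gas phase. Finally, you have a reaction energy that comes to -25.5 kcal/mol between the separate, relaxed molecules of the two sides, in electronic energy at ωB97X-D/6-311+G(d,p)//B3LYP-D3(BJ)/def2-SVP in the gas phase.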